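Notes to self on the allyl cyanate rearrangement, starting at the reactant end, where every bond is still as drawn. The reactant is `Clc1ccccc1[C@@H:5]([CH:9]=[CH2:6])[O:3][C:1]#[N:7]`. C5 is the carbon that carries the chlorophenyl ring, the vinyl group and the oxygen O3. O3 is tied to the cyano carbon C1, and C1 is triply bonded to N7. The vinyl group is C9 and its methylene end C6. The product is `Clc1ccccc1/[CH:5]=[CH:9]\[CH2:6][N:7]=[C:1]=[O:3]`: here the nitrogen sits on C6, and the chain of N7, C1 and O3 has become an isocyanate group.

Reading the bond changes off the two drawings: N7-C6 forms and O3-C5 breaks. C5-C9 rises to a double bond, and C9-C6 drops to a single bond. C1-O3 rises to a double bond. The triple bond N7-C1 is drawn as a double bond in the product. The atoms O3, C1, N7, C6, C9 and C5 close a loop, and at the transition state the reacting atoms form a ring of six atoms.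

Open questions for the walk along the path. Where does the transition state lie in the stretch in which the bonds change? How high is it? How do N7-C6 and O3-C5 stand at the top? Do these two bonds change together or one after the other?

Two conventions are needed here. For the energies, energies are given in electronic energy at B3LYP-D3(BJ)/def2-SVP in the gas phase, unless something else is named, and a barrier is counted from the minimum at the reactant end of the path. For the bonds, the bond orders are of Wiberg's kind, in the IAO basis.

The thing to look at at the top of the path is the pair of distances across the ring, nitrogen to methylene carbon on one side, oxygen to benzylic carbon on the other. In the calculation, 33% into the stretch of the path in which the bonds change, the electronic energy at B3LYP-D3(BJ)/def2-SVP in the gas phase stands at 13.7 kcal/mol above the minimum at the reactant end of the path; N7-C6 is 2.59 Å long (bond order 0.13), O3-C5 is 2.04 Å long (0.33). This point is the saddle point itself: the transition state comes at 33% of the stretch of the path in which the bonds change. The climb comes out as a barrier of 13.7 kcal/mol in electronic energy above the minimum at the reactant end of the path at B3LYP-D3(BJ)/def2-SVP in the gas phase. A single-point energy on the same geometry yields a barrier of 20.0 kcal/mol in electronic energy above the minimum at the reactant end of the path at ωB97M-V/def2-TZVP//B3LYP-D3(BJ)/def2-SVP in the gas phase.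

Next, the sequence question. What matters is how the two bonds stand against each other over the whole stretch. As for that, along the path N7-C6 lags behind O3-C5.

What remains is the product end. There I want to see whether the nitrogen has settled on C6, how long the gap between O3 and C5 has become, and where the energy stands. The computed path has this for its end: 99% into the stretch of the path in which the bonds change, the electronic energy at B3LYP-D3(BJ)/def2-SVP in the gas phase stands at 16.5 kcal/mol below the minimum at the reactant end of the path; N7-C6 is 1.53 Å long (bond order 0.88), O3-C5 is 2.74 Å long (0.01).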